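On the left of `CCOC(=O)c1ccc[c:4](-[c:9]2[n:2][o:7][c:8](=O)[o:5]2)c1>>CCOC(=O)c1ccc[c:4]([N:2]=[C:9]=[O:5])c1.O=[C:8]=[O:7]`, a benzene ring carrying an ethyl ester group is joined through its carbon C4 to a heterocycle at C9. As drawn, from left to right, this step is a loss of carbon dioxide from a dioxazolone to an isocyanate (the Lossen type).

What stands around C4? Both ring carbons flanking it carry hydrogen, and one of these two lies between C4 and the carbon bearing the ester group.

What is the heterocycle? It has five ring atoms. The ring runs C9, N2, O7, C8, O5 and back to C9, and its one ring double bond joins the carbon and the nitrogen. C8 also carries a carbonyl oxygen outside the ring. C9 has no hydrogen, and its three ring-side and aryl partners are N2, O5 and C4.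

What stands on the right? There are two molecules. One is the isocyanate `CCOC(=O)c1ccc[c:4]([N:2]=[C:9]=[O:5])c1`, an ethyl ester with a benzene ring, whose isocyanate group is the chain N2, C9, O5 standing on C4. The other is carbon dioxide, `O=[C:8]=[O:7]`, in which C8 lies between O7 and the oxygen that was the carbonyl oxygen of the heterocycle.

Which bonds differ between the two sides? C4-N2 forms, a new bond between atoms that stand apart in the reactant. C4-C9, N2-O7 and C8-O5 break. C9-O5 rises to a double bond, and O7-C8 rises to a double bond.

The geometries come from B3LYP-D3(BJ)/def2-SVP and stay the same at both levels; the energies are electronic, in the gas phase; by reaction energy is meant the difference between the separate, relaxed molecules of the two sides. This step's reaction energy is -44.8 kcal/mol at B3LYP/def2-SVP and -41.2 kcal/mol at B3LYP-D3(BJ)/def2-SVP, a shift of +3.6 kcal/mol. Over 256 counted steps of this class, the median shift is +3.5 kcal/mol and eight of ten fall between +3.2 kcal/mol and +4.2 kcal/mol; among those counted, this step lies inside that span. For a further step of this class, add 3.5 kcal/mol to the value at B3LYP/def2-SVP, and the result estimates that step's reaction energy at B3LYP-D3(BJ)/def2-SVP, usually to within 0.7 kcal/mol, as far as that span reaches from the median; that margin is on the change of level alone. This step by the rule: -44.8 kcal/mol plus 3.5 kcal/mol comes to -41.3 kcal/mol, against -41.2 kcal/mol at B3LYP-D3(BJ)/def2-SVP, a gap of 0.1 kcal/mol, inside the margin.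

How often such an estimate holds was counted on some computed cases of the class; for further cases it may hold less often.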